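I start with the drawing: `CO/[C:9](=[CH:8]/[CH:6]=[CH:10]\[CH:1]=[CH2:4])[CH2:7]C(F)(F)F>>CO[C:9](/[CH:8]=[CH:6]\[CH:10]=[CH:1]/[CH3:4])=[CH:7]/C(F)(F)F`. C7 carries the trifluoromethyl group and H7. C9, its neighbour, carries the methoxy group. C4 is the methylene end of the chain. Along the chain, C9-C8, C6-C10 and C1-C4 are drawn double, while C8-C6 and C10-C1 are drawn single.

The step drawn here, read from left to right, is a [1,7]-sigmatropic hydrogen shift.

So H7-C7 breaks and H7-C4 forms. C7-C9 rises to a double bond. C9-C8 drops to a single bond. C8-C6 rises to a double bond. C6-C10 drops to a single bond. C10-C1 rises to a double bond. C1-C4 drops to a single bond.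

What should this cost? The forecaster reasoned that H7 would bridge C7 and C4 in a twisted ring with no charge separation. The forecaster reasoned that the methoxy group would donate electrons toward the breaking bond. It reasoned that the trifluoromethyl group would make H7 more acidic. The forecaster expected the two groups to act as a push-pull pair and the barrier to sit somewhat below that of a plain hydrocarbon case.

And where should it end? The forecaster judged that higher alkene substitution and push-pull conjugation would make the product more stable. It thought the trifluoromethyl group on a double-bonded carbon would give a little of that back. The forecaster expected a downhill step.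

Now I commit to a reference. Unless something else is named, an energy here is an electronic energy at ωB97M-V/def2-TZVP on geometries from B3LYP-D3(BJ)/def2-SVP in the gas phase, and a barrier is counted from the reactant at its lowest located minimum. The calculation finds a 36.1 kcal/mol barrier in electronic energy above the reactant at its lowest located minimum at ωB97M-V/def2-TZVP//B3LYP-D3(BJ)/def2-SVP in the gas phase. The blind forecast of 24.0 kcal/mol for the barrier in electronic energy above the reactant at its lowest located minimum at ωB97M-V/def2-TZVP//B3LYP-D3(BJ)/def2-SVP in the gas phase was 12.1 kcal/mol too low.

That is the bare electronic energy, and I go on from it. With zero-point energy counted in, I have a 33.0 kcal/mol barrier in electronic energy with zero-point energy above the reactant at its lowest located minimum at ωB97M-V/def2-TZVP//B3LYP-D3(BJ)/def2-SVP in the gas phase.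

The enthalpy of activation is the heat taken up at constant pressure in going from the reactant to the saddle point, with the vibrational and thermal terms counted in. For this step I get a 32.3 kcal/mol barrier in enthalpy above the reactant at its lowest located minimum at ωB97M-V/def2-TZVP//B3LYP-D3(BJ)/def2-SVP in the gas phase.

The harmonic treatment yields a 34.4 kcal/mol barrier in free energy (harmonic, 1 atm) above the reactant at its lowest located minimum at ωB97M-V/def2-TZVP//B3LYP-D3(BJ)/def2-SVP in the gas phase. Treating the low modes after Grimme yields a 34.0 kcal/mol barrier in free energy (low modes after Grimme, 1 atm) above the reactant at its lowest located minimum at ωB97M-V/def2-TZVP//B3LYP-D3(BJ)/def2-SVP in the gas phase.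

Now the standard state. The harmonic treatment gives a 34.4 kcal/mol barrier in free energy (harmonic, 1 M) above the reactant at its lowest located minimum at ωB97M-V/def2-TZVP//B3LYP-D3(BJ)/def2-SVP in the gas phase. The Grimme treatment gives a 34.0 kcal/mol barrier in free energy (low modes after Grimme, 1 M) above the reactant at its lowest located minimum at ωB97M-V/def2-TZVP//B3LYP-D3(BJ)/def2-SVP in the gas phase.

Where does the step lead? The path ends on a reaction energy in electronic energy between the minima at the two ends of the path at ωB97M-V/def2-TZVP//B3LYP-D3(BJ)/def2-SVP in the gas phase that comes to 4.3 kcal/mol. I note a reaction energy in electronic energy between the minima at the two ends of the path at B3LYP-D3(BJ)/def2-SVP in the gas phase that comes to 3.3 kcal/mol. I also find a reaction energy in electronic energy between the separate, relaxed molecules of the two sides at ωB97M-V/def2-TZVP//B3LYP-D3(BJ)/def2-SVP in the gas phase that comes to 3.7 kcal/mol. The blind forecast of -6.0 kcal/mol for the reaction energy in electronic energy between the separate, relaxed molecules of the two sides at ωB97M-V/def2-TZVP//B3LYP-D3(BJ)/def2-SVP in the gas phase was 9.7 kcal/mol too low.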